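Let us write the step across the board and stand back from it: `C=[C:1](/[C:7](N)=[CH:2]\C)[CH:4](N)[NH2:9]>>[H]/[N:9]=[CH:4]\N.C=[C:1]=[C:7](N)[CH2:2]C`.

The forecaster thought of a retro-ene fragmentation at first sight. It pictured H9 moving from N9 to C2 across a cyclic array. We can read the pieces of that array straight off the drawing. C4 carries an amino group and N9, and a single bond joins it to C1. C1 bears a methylene end and is bonded to C7. C7 carries a second amino group and a double bond to C2, and C2 bears a methyl group. Counting H9, N9, C4, C1, C7 and C2 gives a ring of six atoms. On the right of the arrow C2-H9 forms, N9-H9 and C4-C1 break, C4-N9 rises to a double bond, C7-C1 rises to a double bond and C7-C2 drops to a single bond.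

How high should this climb be? The forecaster reasoned that the amino group on C4 would push electron density into the developing C4-N9 double bond. That push should ease the departure of C1 and bring the barrier down. The forecaster argued that making the allene would cost energy. It reasoned that the strong N9-H9 bond would also have to be paid for. It thought that cleaving the carbon-carbon sigma bond would add a further charge. The forecaster concluded that these costs would keep the barrier substantial in spite of the amino group's help, and it wrote down a figure on that reckoning.

The forecaster then turned to the moving hydrogen. It expected H9 to be shared nearly evenly between N9 and C2. It reasoned that H9 should stay slightly closer to N9 because a bond from nitrogen to hydrogen would be the shorter of the two. The forecaster concluded that the transition state would be central.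

Now we open the calculation, and we fix our convention first: barriers are counted from the minimum at the reactant end of the path; unless something else is named they are given in electronic energy, in the gas phase, at ωB97M-V/def2-TZVP//B3LYP-D3(BJ)/def2-SVP. So how high is the climb? In the calculation, the barrier in electronic energy above the minimum at the reactant end of the path in the gas phase, always with the saddle point and the minima on both sides as optimised at B3LYP-D3(BJ)/def2-SVP, comes to 52.5 kcal/mol at B3LYP-D3(BJ)/def2-SVP, 57.1 kcal/mol at M06-2X/def2-TZVP and 56.9 kcal/mol at ωB97M-V/def2-TZVP. The blind forecast of 38.0 kcal/mol for the barrier in electronic energy above the minimum at the reactant end of the path at ωB97M-V/def2-TZVP//B3LYP-D3(BJ)/def2-SVP in the gas phase lies 18.9 kcal/mol under the calculated value. For the step from end to end we write down a reaction energy in electronic energy between the minima at the two ends of the path at ωB97M-V/def2-TZVP//B3LYP-D3(BJ)/def2-SVP in the gas phase that comes to 20.0 kcal/mol.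

Let us follow the hydrogen next. The optimised structure starts with N9-H9 measuring 1.02 Å at the reactant end of the path and the saddle point has N9-H9 measuring 1.69 Å at the transition state. The forecast of 1.30 Å for N9-H9 is 0.39 Å shorter than the calculated value. Over at the receiving carbon, the path finishes with C2-H9 measuring 1.10 Å at the product end of the path, and the saddle point has C2-H9 measuring 1.20 Å at the transition state. Concerning this carbon end, the forecast of 1.40 Å for C2-H9 is 0.20 Å longer than the calculated value. The skeleton comes next on the board, where we read C4-C1 measuring 1.53 Å at the reactant end of the path and then C4-C1 measuring 1.83 Å at the transition state.

We turn to a second measure now, and by bond order is meant the Wiberg bond order in the IAO basis, by charge the IAO charge, at B3LYP-D3(BJ)/def2-SVP. The saddle point has C4-N9 with a bond order of 1.40 at the transition state, C7-C1 with a bond order of 1.24 and C7-C2 with a bond order of 1.15. Setting the breaking bonds side by side, the bond order of C4-C1 at the transition state, 0.58, is larger than that of N9-H9, 0.22. H9 itself carries 0.24 e on H9 at the reactant end of the path and 0.18 e on H9 at the transition state.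

What does the whole path look like? The path has a single stage, and along the path N9-H9 and C2-H9 change together. How far have the bonds come at the saddle point? N9-H9 has covered 76% of the way to its product bond order at the transition state, and C2-H9 has covered 72% of the way to its product bond order. C4-C1 has covered 40% of the way to its product bond order. The three forming and breaking bonds have made 63% of their change in bond order on average, and the calculation adds a synchronicity of 0.82 at the transition state. The blind forecast that the transition state would be central does not hold: the saddle point is late.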